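A: Take `CC(=O)[C@@:5]1(C)[CH2:9][CH:8]=[N:7]1>>CC(=O)/[C:5](C)=[N:7]\[CH:8]=[CH2:9]`. C9-C5 has to break, and no pair of atoms gets a new bond. N7-C5 rises to a double bond, C9-C8 rises to a double bond, and C8-N7 drops to a single bond.

B: What else does the drawing show?

A: On the left stands a four-membered ring of C5, C9, C8 and N7, with a methyl group and an acetyl group on C5. On the right stands an open chain with no ring in it. As drawn, from left to right, this step is a four-electron ring opening of a 1-azetine.

B: Where was the geometry found?

A: The saddle point and the minima on both sides were optimised at B3LYP-D3(BJ)/def2-SVP, and each other level is a single point on those geometries. In the transition state the acetyl carbonyl group is s-trans to the forming N7-C5 double bond.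

B: Then three things are open. How high is the barrier at each level? What is the reaction energy at each? How large is each shift against the geometry's own level?

A: Here the level is B3LYP-D3(BJ)/def2-SVP in the gas phase, energies are told in electronic energy and a barrier is measured from the reactant at its lowest located minimum, save where something else is named. For this ring opening the calculation has a barrier that comes to 26.7 kcal/mol above the reactant at its lowest located minimum, in electronic energy at B3LYP-D3(BJ)/def2-SVP in the gas phase.

B: And the single point with the other basis set?

A: That one brings a barrier that comes to 26.9 kcal/mol above the reactant at its lowest located minimum, in electronic energy at B3LYP-D3(BJ)/6-31G(d)//B3LYP-D3(BJ)/def2-SVP in the gas phase.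

B: What about the two remaining levels?

A: The next single point brings a barrier that comes to 31.4 kcal/mol above the reactant at its lowest located minimum, in electronic energy at M06-2X/6-31G(d)//B3LYP-D3(BJ)/def2-SVP in the gas phase. The last one has a barrier that comes to 32.6 kcal/mol above the reactant at its lowest located minimum, in electronic energy at ωB97X-D/def2-SVP//B3LYP-D3(BJ)/def2-SVP in the gas phase.

B: Now the two ends of the step. What lies between the ring and the open chain?

A: The calculation has a reaction energy of -5.9 kcal/mol between the reactant and the product, each at its lowest located minimum, in electronic energy at B3LYP-D3(BJ)/def2-SVP in the gas phase. The first single point brings a reaction energy of -5.0 kcal/mol between the reactant and the product, each at its lowest located minimum, in electronic energy at B3LYP-D3(BJ)/6-31G(d)//B3LYP-D3(BJ)/def2-SVP in the gas phase. Next comes a reaction energy of -0.8 kcal/mol between the reactant and the product, each at its lowest located minimum, in electronic energy at M06-2X/6-31G(d)//B3LYP-D3(BJ)/def2-SVP in the gas phase. The last single point has a reaction energy of -0.3 kcal/mol between the reactant and the product, each at its lowest located minimum, in electronic energy at ωB97X-D/def2-SVP//B3LYP-D3(BJ)/def2-SVP in the gas phase.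

B: Back to the barrier, then. What is the shift for each single point, in the same order?

A: Set against B3LYP-D3(BJ)/def2-SVP, B3LYP-D3(BJ)/6-31G(d)//B3LYP-D3(BJ)/def2-SVP moves the barrier, counted from the reactant at its lowest located minimum, by 0.2 kcal/mol: the two values count as about the same; both barriers are in electronic energy in the gas phase.

B: The next one?

A: Set against B3LYP-D3(BJ)/def2-SVP, M06-2X/6-31G(d)//B3LYP-D3(BJ)/def2-SVP raises the barrier, counted from the reactant at its lowest located minimum, by 4.7 kcal/mol; both barriers are in electronic energy in the gas phase.

B: And the last?

A: Set against B3LYP-D3(BJ)/def2-SVP, ωB97X-D/def2-SVP//B3LYP-D3(BJ)/def2-SVP raises the barrier, counted from the reactant at its lowest located minimum, by 5.9 kcal/mol; both barriers are in electronic energy in the gas phase.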